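`C[Si](C)(C)C/[CH:3]=[CH:4]/[CH2:6][S:2][C:9]#[N:5]`

We start at the board with a ring of six atoms, C3, C4, C6, S2, C9 and N5, and the reaction that runs around it: `C[Si](C)(C)C/[CH:3]=[CH:4]/[CH2:6][S:2][C:9]#[N:5]>>C[Si](C)(C)C[C@@H:3]([CH:4]=[CH2:6])[N:5]=[C:9]=[S:2]`. On the left, S2 is bonded to C6 and to C9, C9 carries a triple bond to N5, and a double bond joins C3 and C4. C3 also carries a methylene group bonded to the trimethylsilyl group. On the right, N5 is bonded to C3, and double bonds join N5 to C9, C9 to S2 and C4 to C6.

The step drawn here, read from left to right, is a [3,3]-sigmatropic rearrangement of an allylic cyanate or thiocyanate to an isocyanate or isothiocyanate.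

Let us go around the ring. N5-C3 forms and S2-C6 breaks. C9-S2 rises to a double bond, and so does C6-C4. C4-C3 drops to a single bond, and N5-C9 drops to a double bond.

Now our questions. How high does the saddle point of this step stand? How far does that number move when we change the kind of energy? And from which starting point do we count it?

We agree on one thing before we write energies: the setting, unless another is named: electronic energy, ωB97M-V/def2-TZVP//B3LYP-D3(BJ)/def2-SVP, the gas phase; a barrier is measured from the reactant at its lowest located minimum. The calculation gives a barrier in electronic energy above the reactant at its lowest located minimum at ωB97M-V/def2-TZVP//B3LYP-D3(BJ)/def2-SVP in the gas phase that comes to 25.2 kcal/mol.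

Let us take the kinds of energy one at a time, starting from that bare electronic number. The next entry on the board is a barrier in electronic energy with zero-point energy above the reactant at its lowest located minimum at ωB97M-V/def2-TZVP//B3LYP-D3(BJ)/def2-SVP in the gas phase that comes to 24.6 kcal/mol. Enthalpy brings us to a barrier in enthalpy above the reactant at its lowest located minimum at ωB97M-V/def2-TZVP//B3LYP-D3(BJ)/def2-SVP in the gas phase that comes to 24.3 kcal/mol. The harmonic free energy comes out as a barrier in free energy (harmonic, 1 atm) above the reactant at its lowest located minimum at ωB97M-V/def2-TZVP//B3LYP-D3(BJ)/def2-SVP in the gas phase that comes to 25.1 kcal/mol. Treating the low modes after Grimme, we find a barrier in free energy (low modes after Grimme, 1 atm) above the reactant at its lowest located minimum at ωB97M-V/def2-TZVP//B3LYP-D3(BJ)/def2-SVP in the gas phase that comes to 25.0 kcal/mol.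

The standard state of a free energy for a dissolved species is a fixed reference concentration, where that of a gas is a fixed reference pressure. On that footing the calculation has a barrier in free energy (harmonic, 1 M) above the reactant at its lowest located minimum at ωB97M-V/def2-TZVP//B3LYP-D3(BJ)/def2-SVP in the gas phase that comes to 25.1 kcal/mol. With the low modes after Grimme on the same footing, we arrive at a barrier in free energy (low modes after Grimme, 1 M) above the reactant at its lowest located minimum at ωB97M-V/def2-TZVP//B3LYP-D3(BJ)/def2-SVP in the gas phase that comes to 25.0 kcal/mol. The barrier, counted from the reactant at its lowest located minimum, moves by 0.2 kcal/mol, which counts as about the same, when free energy (low modes after Grimme, 1 M) takes the place of electronic energy at B3LYP-D3(BJ)/def2-SVP in the gas phase.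

From where is all of this counted? Each number so far starts at the reactant at its lowest located minimum. The minimum at the reactant end of the path is a starting point of its own. Our last barrier is a barrier in electronic energy above the minimum at the reactant end of the path at ωB97M-V/def2-TZVP//B3LYP-D3(BJ)/def2-SVP in the gas phase that comes to 23.4 kcal/mol.

Where does the step lead? The step has a -1.7 kcal/mol reaction energy in electronic energy between the minima at the two ends of the path at ωB97M-V/def2-TZVP//B3LYP-D3(BJ)/def2-SVP in the gas phase. The path shows a -8.7 kcal/mol reaction energy in electronic energy between the minima at the two ends of the path at B3LYP-D3(BJ)/def2-SVP in the gas phase.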